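Which bonds change when this ketene meets this alkyne, and what does the barrier come to?

Let us take it patiently, from the groups on the reacting atoms, and here is the reaction as drawn: `O=[C:3]=[C:9](Cl)Cl.FC(F)(F)[C:8]#[CH:6]>>O=[C:3]1[C:9](Cl)(Cl)[CH:6]=[C:8]1C(F)(F)F`. As drawn, from left to right, this step is a [2+2] cycloaddition of a ketene with an alkyne to a cyclobutenone.

Take the ketene. Its chain of three atoms runs from the oxygen through C3 to C9, with a double bond on each side of C3. C3 carries the oxygen and nothing else, and C9 carries two chlorine atoms. Neither carbon has a hydrogen. Now the alkyne. C8 and C6 share a triple bond, and the two ends differ: C8 carries the trifluoromethyl group, and C6 carries one hydrogen. Each molecule brings two reacting carbons, four in all, and each of the four has its own set of neighbours.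

Now the connections, which the product drawing gives us. C9, the carbon with the two chlorines, is joined to C6, the carbon with the hydrogen: C9-C6 forms. C3, the carbon with the oxygen, is joined to C8, the carbon with the trifluoromethyl group: C3-C8 forms. That makes two new bonds, one at each end of the alkyne unit.

Two existing bonds change as well. C9-C3, a double bond in the ketene, drops to a single bond. C8-C6, a triple bond in the alkyne, drops to a double bond. The carbon-oxygen double bond on C3 is drawn the same on both sides, and the chlorines, the hydrogen and the trifluoromethyl group each remain on the carbon that brought them.

What is new in the product is a four-membered carbon ring of C3, C9, C6 and C8, with the ketone at C3 and the ring double bond between C6 and C8.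

Counted from the separated molecules; in this class two molecules meet at the saddle point; all at B3LYP-D3(BJ)/def2-SVP, geometries and harmonic frequencies too, as ideal gases at 298.15 K and 1 atm each. The Gibbs free energy of activation is the electronic barrier plus the changes in zero-point energy and thermal enthalpy, plus the entropy term, which is minus the temperature times the change in entropy. The barrier goes from 16.5 kcal/mol in electronic energy to 26.9 kcal/mol in free energy: by +10.4 kcal/mol. The entropy term alone comes to +10.6 kcal/mol: at the saddle point two molecules move as one unit, and free motion has turned into vibration. 70 reactions of the class are counted: their median correction is +11.9 kcal/mol, and four of five run from +10.2 kcal/mol to +13.6 kcal/mol; here it lies inside that range. What to try on a further reaction of the class: add 11.9 kcal/mol, allow a margin of 1.7 kcal/mol; at least four cases in five stayed inside that. This reaction's own sum, 28.4 kcal/mol, misses the computed 26.9 kcal/mol by 1.5 kcal/mol: inside the margin.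

How often such an estimate holds was counted on some computed cases of the class; for further cases it may hold less often.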